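The forecaster's first thought on seeing `C[C@@H:4]1[CH:1]=[C:6](C(F)(F)F)[CH2:7][C:8]1=[O:2]>>C/[CH:4]=[CH:1]/[C:6](C(F)(F)F)=[CH2:7].[C-:8]#[O+:2]` would be of the carbonyl carbon C8 and its two ring bonds. As drawn, from left to right, this step is a cheletropic loss of carbon monoxide from a cyclic ketone to a diene.

The ring of the starting ketone has five atoms: C8, C4, C1, C6 and C7. C8 carries the carbonyl oxygen O2, C4 carries a methyl group, and C6 carries the trifluoromethyl group. C7 is a methylene group between C6 and C8, and C1 and C6 share the double bond of the ring. The two bonds that must break are C4-C8 and C7-C8. C4-C1 and C6-C7 rise to double bonds, and C1-C6 drops to a single bond. C8-O2 rises to a triple bond, and carbon monoxide is drawn with a formal negative charge on C8 and a formal positive charge on O2.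

The forecaster reasoned that both bonds to C8 would break in a single event. It judged C4 a secondary ring carbon and C7 an unsubstituted one. The forecaster argued that the methyl group on C4 would spread developing partial charge and radical character better than C7 could. C4-C8 should therefore be the further stretched of the two at the saddle point, and C7-C8 should trail it. The trifluoromethyl group on C6 was thought to draw density away from C7, which would slightly discourage early cleavage there. The forecaster reasoned that two strong carbon-carbon single bonds would have to stretch before the new pi system and the carbon-oxygen triple bond were complete. It expected the conjugation of the diene and the strength of that triple bond to help. The transition state should then sit near the middle of the path. The forecaster guessed a figure for the barrier and a distance for each breaking bond.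

The energy of the step comes next. Unless something else is named, an energy here is an electronic energy at ωB97M-V/def2-TZVP on geometries from B3LYP-D3(BJ)/def2-SVP in the gas phase, and a barrier is counted from the reactant at its lowest located minimum. The overall balance of the step comes to a 24.2 kcal/mol reaction energy in electronic energy between the separate, relaxed molecules of the two sides at ωB97M-V/def2-TZVP//B3LYP-D3(BJ)/def2-SVP in the gas phase. The climb itself comes out as a barrier of 54.0 kcal/mol in electronic energy above the reactant at its lowest located minimum at ωB97M-V/def2-TZVP//B3LYP-D3(BJ)/def2-SVP in the gas phase. The blind forecast of 50.0 kcal/mol for the barrier in electronic energy above the reactant at its lowest located minimum at ωB97M-V/def2-TZVP//B3LYP-D3(BJ)/def2-SVP in the gas phase came out 4.0 kcal/mol too low.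

The geometry of the two breaking bonds is the next question. The calculation takes one of them from C4-C8 at 1.54 Å at the reactant end of the path to C4-C8 at 2.18 Å at the transition state. The forecast of 2.30 Å for C4-C8 came out 0.12 Å too long, which counts as a hit. The other goes from C7-C8 at 1.53 Å at the reactant end of the path to C7-C8 at 2.09 Å at the transition state. The forecast of 2.10 Å for C7-C8 came out 0.01 Å too long, which counts as a hit.

The next matter is how the bonding has shifted. By bond order is meant the Wiberg bond order in the IAO basis, by charge the IAO charge, at B3LYP-D3(BJ)/def2-SVP. The bond order of C4-C8 at the transition state, 0.36, is smaller than that of C7-C8, 0.42. Along the carbon chain of the diene, the optimised structure has a C4-C1 bond order of 1.41 at the transition state, a C1-C6 bond order of 1.40 and a C6-C7 bond order of 1.38. The departing carbon monoxide shows a C8-O2 bond order of 2.28. The charge on its carbon runs from C8 with a charge of 0.39 e at the reactant end of the path to C8 with a charge of 0.21 e at the transition state.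

The last question is the look of the saddle point. The path runs in one stage. C4-C8 has made 62% of its change in bond order at the transition state, and C7-C8 has made 56% of its change in bond order. On average the two breaking bonds stand at 59% of their change in bond order. The blind forecast that the transition state would be central holds: the saddle point is central.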